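What happens to the atoms in this step, and how high is its barrier? Let us begin with the drawing: `[CH:4]#[N+:6][NH-:1].C1COC([C:8]#[N:2])O1>>C1COC([c:8]2[nH:1][n:6][cH:4][n:2]2)O1`. As drawn, from left to right, this step is a 1,3-dipolar cycloaddition of a nitrile imine to a nitrile. Read the dipole along its chain of three atoms. C4 carries one hydrogen and is triple-bonded to N6. N6 bears a formal positive charge and is bonded to N1, which carries one hydrogen and a formal negative charge. A hydrogen is thus the one group on each end of this chain. The second molecule has a cyano group, with C8 triple-bonded to N2. C8 is bonded to a carbon of a saturated ring of five atoms, three carbons and two oxygens. That ring carbon lies between the two oxygens and carries a hydrogen. Two bonds form, C4-N2 and N1-C8, one at each end of the chain. The new ring of the product has five atoms, two carbons and three nitrogens, and C4-N6 and N2-C8 are ring bonds in it, no longer triple. In that ring C4 and N1 each bear a hydrogen, C8 bears the oxygen ring, and the formal charges are gone.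

B3LYP-D3(BJ)/def2-SVP for energies, geometries and harmonic frequencies alike, ideal gases at 298.15 K and 1 atm each; in this class two molecules meet at the saddle point, and barriers count from the separated molecules. Zero-point energy, thermal enthalpy and entropy all change on the way up; the first two changes, and minus the temperature times the third, make the electronic barrier a free energy of activation. This step has an electronic barrier of 4.2 kcal/mol; in free energy it stands at 16.8 kcal/mol: a correction of +12.6 kcal/mol. By itself the entropy term is +11.9 kcal/mol: two molecules that moved freely are one unit at the saddle point, and that motion is now vibration. +13.2 kcal/mol is the median correction over 39 of the class's steps, and +12.2 kcal/mol to +14.0 kcal/mol holds four in five of them; the step told here lies inside that range. To estimate a further step of this class, add 13.2 kcal/mol to its electronic barrier and expect to be within 1.0 kcal/mol, as for at least four in five counted steps. Checked on this step itself: 17.4 kcal/mol from the rule, 16.8 kcal/mol from the calculation, a distance of 0.6 kcal/mol, inside the margin.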